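`C[NH:6]/[C:2](N)=[N:7]\[C:8]#N`

On the carbon C2 of `C[NH:6]/[C:2](N)=[N:7]\[C:8]#N>>C[NH:6][C:8]#N.N[C:2]#[N:7]` sit a methylamino nitrogen, N6, and an unlabelled amino group, and C2 is doubly bonded to N7, which bears the cyano carbon C8. The class of this step gathers steps that start from one molecule, drawn from a public data set and recomputed at one level, in each of which, as here, a carbon-nitrogen bond forms, two carbon-nitrogen bonds break and a carbon-nitrogen double bond becomes a triple bond. The sorting looks at the changing bonds and at which of them share an atom, at nothing beyond in the molecule; the members hold up to 9 non-hydrogen atoms. The reactant is a cyanoguanidine with a single methyl group: C2 is the guanidine carbon, with three nitrogens attached, and the cyano group is joined to N7 through C8. N6 carries its methyl group and one hydrogen, the amino group on C2 carries two hydrogens, and C8 is triply bonded to the unlabelled cyano nitrogen. The four labelled atoms make an open chain, N6, C2, N7, C8, whose two ends share no bond in the reactant. The new bond N6-C8 forms between those ends. N7-C8 breaks, and N6-C2 breaks in the same step. C2-N7 rises to a triple bond. At the saddle point the reacting atoms N6, C2, N7 and C8 form a ring of four atoms. The products are two molecules: methylcyanamide, `C[NH:6][C:8]#N`, in which N6 now bears C8 beside its methyl group and hydrogen, and cyanamide, `[N:7]#[C:2]N`, in which C2 bears the amino group and the triple bond to N7. In this class one molecule passes through the saddle point; level, geometries and harmonic frequencies: B3LYP-D3(BJ)/def2-SVP; an ideal gas, 298.15 K, 1 atm; barriers count from the minimum at the reactant end of the path. Zero-point energy, thermal enthalpy and entropy all change on the way up; the first two changes, and minus the temperature times the third, make the electronic barrier a free energy of activation. This step's barrier goes from 91.8 kcal/mol in electronic energy to 90.2 kcal/mol in free energy: by -1.6 kcal/mol. -1.9 kcal/mol is the median correction over 36 of the class's steps, and -2.9 kcal/mol to -1.0 kcal/mol holds four in five of them; the step told here lies inside that range. An estimate for a further step of the class: its electronic barrier with 1.9 kcal/mol taken off, give or take 1.0 kcal/mol; at least four counted steps in five bear that out. Here: 91.8 kcal/mol less 1.9 kcal/mol leaves 89.9 kcal/mol, against 90.2 kcal/mol computed: 0.3 kcal/mol apart, inside the margin.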